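Start with what sits on the reacting atoms, straight off the drawing: `C[N-:8][N+:3]#[C:4]C(F)(F)F.C1CC1[CH:5]=[CH2:9]>>C[N:8]1[N:3]=[C:4](C(F)(F)F)[C@@H:5](C2CC2)[CH2:9]1`. As drawn, from left to right, this step is a 1,3-dipolar cycloaddition of a nitrile imine to an alkene.

Nitrile imine side: three reacting atoms in a chain, N8, N3 and C4. N8 carries the methyl group and the formal negative charge, and it has no hydrogen. N3 is the middle atom, with the formal positive charge and no substituent at all. C4 is triple-bonded to N3 and carries the trifluoromethyl group. Alkene side: two reacting atoms, C5 and C9. C5 is the substituted end, with one hydrogen and the cyclopropyl group, whose three-membered ring is attached directly to the alkene carbon. C9 is the methylene end, with two hydrogens and nothing else.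

Now the pairing as drawn. The chain has two ends, C4 and N8, and the alkene has two ends, C5 and C9. C4 pairs with C5 and N8 pairs with C9, so the carbon with the trifluoromethyl group is joined to the carbon with the cyclopropyl group, and the nitrogen with the methyl group is joined to the methylene carbon. Two bonds form: C4-C5 and N8-C9. C5-C9 drops to a single bond. C4-N3 is a triple bond as drawn on the left and a double bond as drawn on the right. Nothing in the cyclopropyl ring changes.

At the saddle point the reacting atoms form a ring of five atoms. New in the product is a five-membered ring of two nitrogens and three carbons, free of formal charges, in which C5 is a stereocentre bearing its hydrogen and the cyclopropyl group.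

Counted from the separated molecules; in this class two molecules meet at the saddle point; all at B3LYP-D3(BJ)/def2-SVP, geometries and harmonic frequencies too, as ideal gases at 298.15 K and 1 atm each. From electronic to Gibbs free energy a barrier adds three changes: zero-point energy, thermal enthalpy, and entropy times minus the temperature. 2.6 kcal/mol in electronic energy, 17.4 kcal/mol in free energy: a correction of +14.8 kcal/mol. The entropy term alone comes to +14.4 kcal/mol: at the saddle point two molecules move as one unit, and free motion has turned into vibration. Four in five of 176 counted reactions of the class show a correction from +12.5 kcal/mol to +14.3 kcal/mol, median +13.2 kcal/mol; here it lies over that range. What to try on a further reaction of the class: add 13.2 kcal/mol, allow a margin of 1.1 kcal/mol; at least four cases in five stayed inside that. 2.6 kcal/mol plus 13.2 kcal/mol makes 15.8 kcal/mol; computed: 17.4 kcal/mol; the gap, 1.6 kcal/mol, lies outside the margin.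

How often such an estimate holds was counted on some computed cases of the class; for further cases it may hold less often.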